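Look at the two molecules as drawn, `C/[N+:7]([CH2-:4])=[CH:2]\C#N` and `CC(C)(C)[CH:9]=[CH2:8]`. In the ylide, C4 is a bare methylene end with the formal negative charge, N7 carries a methyl group and the formal positive charge, and C2 bears a cyano group. In the alkene, C8 is the unsubstituted end and C9 carries the tert-butyl group. Which bonds must appear? C2-C9 forms and C4-C8 forms, and you get the five-membered ring of `CN1CC[C@@H](C(C)(C)C)[C@@H]1C#N`; the shape of the transition state is exo.

What would you say about the energies with the structures alone before you? The forecaster reasoned that ylides of this kind are high in energy and should add to plain alkenes easily. It reasoned that the cyano group stabilises the dipole, and that this should push the barrier up. The tert-butyl group next to the new bond at C2 was expected to push it up as well. For the reaction energy, the forecaster argued that trading two pi bonds and a charge-separated ylide for two sigma bonds and a neutral ring should release much energy. It thought that the lost conjugation with the cyano group and the neighbouring tert-butyl and cyano pair in the ring should temper that release.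

Now you need a convention: barriers are counted from the separated molecules; unless something else is named they are given in electronic energy, in the gas phase, at ωB97M-V/def2-TZVP//B3LYP-D3(BJ)/def2-SVP. With that settled, the saddle point stands at a barrier of 2.9 kcal/mol in electronic energy above the separated molecules at ωB97M-V/def2-TZVP//B3LYP-D3(BJ)/def2-SVP in the gas phase. On this height, the blind forecast of 15.0 kcal/mol for the barrier in electronic energy above the separated molecules at ωB97M-V/def2-TZVP//B3LYP-D3(BJ)/def2-SVP in the gas phase lies 12.1 kcal/mol over the calculated value. Across the whole step the calculation arrives at a reaction energy in electronic energy between the separate, relaxed molecules of the two sides at ωB97M-V/def2-TZVP//B3LYP-D3(BJ)/def2-SVP in the gas phase that comes to -64.8 kcal/mol. The blind forecast of -40.0 kcal/mol for the reaction energy in electronic energy between the separate, relaxed molecules of the two sides at ωB97M-V/def2-TZVP//B3LYP-D3(BJ)/def2-SVP in the gas phase lies 24.8 kcal/mol over the calculated value.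

Is that one barrier the only honest number for this saddle point? Walk through the kinds of energy. As the opening correction, going from electronic energy to electronic energy with zero-point energy at B3LYP-D3(BJ)/def2-SVP in the gas phase raises the barrier, counted from the separated molecules, by 1.6 kcal/mol. Next, going from electronic energy to enthalpy at B3LYP-D3(BJ)/def2-SVP in the gas phase moves the barrier, counted from the separated molecules, by 1.0 kcal/mol, which counts as about the same. Then comes the step you will notice: going from electronic energy to free energy (harmonic, 1 atm) at B3LYP-D3(BJ)/def2-SVP in the gas phase raises the barrier, counted from the separated molecules, by 14.5 kcal/mol. With the other treatment of the low modes, going from electronic energy to free energy (low modes after Grimme, 1 atm) at B3LYP-D3(BJ)/def2-SVP in the gas phase raises the barrier, counted from the separated molecules, by 15.2 kcal/mol. What is a standard state? It names the concentration or pressure at which every species is taken, and for dissolved species the usual choice is one mole per litre. With that choice you find a barrier of 15.6 kcal/mol in free energy (harmonic, 1 M) above the separated molecules at ωB97M-V/def2-TZVP//B3LYP-D3(BJ)/def2-SVP in the gas phase.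

From where else can you count? The two partners form a complex on the way in, and from there the climb is a barrier of 7.5 kcal/mol in electronic energy above the complex of the two partners at ωB97M-V/def2-TZVP//B3LYP-D3(BJ)/def2-SVP in the gas phase.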